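Let us start with what is drawn on the board. The hydrogen member is `C=CN=C=N`, and with labels the step reads `N=[C:8]=[N:3][CH:7]=[CH2:6]>>[H]/N=[C:8]1\[N:3]=[CH:7][CH2:6]1`. The chain runs from the methylene end C6 through C7 and N3 to C8, the middle carbon of the cumulated unit, which carries a further nitrogen with its hydrogen. The bond C6-C8 forms, and the reacting atoms make a ring of four atoms at the transition state. In the drawing C7-C6 drops to a single bond, C7-N3 rises to a double bond, and N3-C8 drops to a single bond. The methyl member, `[CH2:6]=[C:7](C)[N:3]=[C:8]=N`, is the same chain with a methyl group on C7 in place of the hydrogen. C7 is no end of the new bond. It is the direct neighbour of C6, and its two bonds inside the ring change their order.

What would one say with the structures alone? The forecaster reasoned that the methyl group would push electron density toward C6, the end that it pictured as attacking C8. It expected some charge separation at the transition state, which the methyl group should stabilise. The forecaster argued that a substituent on a ring-forming atom would compress the angle at that atom, and that this should help the closure. It thought that the methyl group would also stabilise the imine carbon of the product, and that part of this should be felt at the transition state. The forecaster judged none of these effects to be strong, and it expected the methyl member to have the lower barrier.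

Before any energy goes on the board, the convention: energies are given in electronic energy at ωB97M-V/def2-TZVP//B3LYP-D3(BJ)/def2-SVP in the gas phase, unless something else is named, and a barrier is counted from the minimum at the reactant end of the path. As to which member: the blind forecast that the methyl member would have the lower barrier holds: the barrier in electronic energy above the minimum at the reactant end of the path at ωB97M-V/def2-TZVP//B3LYP-D3(BJ)/def2-SVP in the gas phase for the methyl member, 39.1 kcal/mol, is lower than that for the hydrogen member, 41.8 kcal/mol. Going from one member to the other, the barrier in electronic energy above the minimum at the reactant end of the path at ωB97M-V/def2-TZVP//B3LYP-D3(BJ)/def2-SVP in the gas phase of the methyl member lies 2.7 kcal/mol below that of the hydrogen member. The blind forecast of 1.5 kcal/mol for the gap by which the methyl member would lie below the other, both barriers taken in electronic energy above the minimum at the reactant end of the path at ωB97M-V/def2-TZVP//B3LYP-D3(BJ)/def2-SVP in the gas phase, came out 1.2 kcal/mol too small, which counts as a hit.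

Now we look at the two transition states themselves. For what follows, bond orders are Wiberg bond orders in the IAO basis and charges are IAO charges, at B3LYP-D3(BJ)/def2-SVP. On its place along the path, the transition state is central in both members. We ask about the new bond and its two ends, and the calculation finds that the two members are about the same in the share of its change in bond order that C6-C8 has made, the charge on C6 and the charge on C8, all at the transition state.

Where does the step end? For the two products, the reaction energy in electronic energy between the minima at the two ends of the path at ωB97M-V/def2-TZVP//B3LYP-D3(BJ)/def2-SVP in the gas phase for the methyl member, 2.9 kcal/mol, is lower than that for the hydrogen member, 7.2 kcal/mol.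

One more look, at the level of the geometries. There the calculation gives a barrier for the hydrogen member of 45.6 kcal/mol in electronic energy above the minimum at the reactant end of the path at B3LYP-D3(BJ)/def2-SVP in the gas phase. Beside it stands a barrier for the methyl member of 42.5 kcal/mol in electronic energy above the minimum at the reactant end of the path at B3LYP-D3(BJ)/def2-SVP in the gas phase.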